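The methyl member is `CC(C)[C:8](C)=[C:4]=O.C[CH:2]=[O:7]>>CC(C)[C@@:8]1(C)[C:4](=O)[O:7][C@H:2]1C`, and the isopropyl member is `CC(C)[C:8](C)=[C:4]=O.CC(C)[CH:2]=[O:7]>>CC(C)[C@:8]1(C)[C:4](=O)[O:7][C@@H:2]1C(C)C`.

Taken from left to right as drawn, the one reaction is a [2+2] cycloaddition of a ketene with a carbonyl compound to a beta-lactone and so is the other.

The single change between the two reactions is the group on C2: a methyl group in the methyl member, an isopropyl group in the isopropyl member. The left-hand side of each member holds two separate molecules, a ketene and an aldehyde. In the ketene, C8 carries a methyl group and an isopropyl group and is double-bonded to C4, which is double-bonded to its oxygen atom. In the aldehyde, C2 carries one hydrogen and the changed group and is double-bonded to O7. The right-hand side of each member holds one molecule, a beta-lactone, whose four-membered ring consists of three carbon atoms and one oxygen atom. For both members, C8-C2 is a new bond and C4-O7 is a new bond. C8-C4 drops to a single bond, and C2-O7 drops to a single bond. The changed group stands directly on C2 on both sides, and so on an atom whose bonds change. On the left-hand side, C2 is the carbonyl carbon of the aldehyde; on the right-hand side, it is the ring atom bonded to both C8 and O7.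

Reactants and products keep the structures optimised at B3LYP-D3(BJ)/def2-SVP, at whichever level their energy is computed; one definition serves both members: right-hand side less left-hand side, taken between the separate, relaxed molecules of the two sides; what is compared throughout is the electronic reaction energy in the gas phase; which member has the lower, that is the more negative, reaction energy is said only for differences above 1.0 kcal/mol.

The methyl member's reaction energy at B3LYP-D3(BJ)/def2-SVP amounts to -33.8 kcal/mol, the isopropyl member's to -31.8 kcal/mol; the two differ by 2.0 kcal/mol, with the methyl member the lower.

For the reaction energy at B3LYP-D3(BJ)/def2-TZVP the calculation returns -27.0 kcal/mol for the methyl member and -25.1 kcal/mol for the isopropyl member: the methyl member is lower in reaction energy by 1.9 kcal/mol.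

The difference, the isopropyl member's reaction energy less the methyl member's, is itself a reaction energy: that of a formal exchange, the isopropyl member's reaction run forwards and the methyl member's run backwards.

Between B3LYP-D3(BJ)/def2-SVP and B3LYP-D3(BJ)/def2-TZVP the shifts in reaction energy are +6.8 kcal/mol for the methyl member, +6.7 kcal/mol for the isopropyl member; that takes the difference from +2.0 kcal/mol to +1.9 kcal/mol: a change of 0.1 kcal/mol.

From 357 reactions of this class 461 pairs were formed and counted: by size, reaction energies shift by 6.2 kcal/mol in the median and differences change by 0.4 kcal/mol; eight in ten differences change by no more than 1.1 kcal/mol; a lower member can be named at B3LYP-D3(BJ)/def2-SVP in 393 pairs: at B3LYP-D3(BJ)/def2-TZVP the same member is lower in 382, the other in none, and the call is too close in 11; this pair was itself counted.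

On a further pair from this class, take the difference at B3LYP-D3(BJ)/def2-TZVP to be its value at B3LYP-D3(BJ)/def2-SVP: within 1.1 kcal/mol of that value eight times out of ten; of the 393 ranked pairs the ranking survives in 382; one reaction energy alone shifts by 6.2 kcal/mol in the median, at least double the 0.4 kcal/mol of a difference; the accuracy of either level is not what these counts test.

Held against that rule, this pair's difference changes by 0.1 kcal/mol, within the rule's 1.1 kcal/mol; the ranking is the same both times: the methyl member lies lower at B3LYP-D3(BJ)/def2-SVP and at B3LYP-D3(BJ)/def2-TZVP.

How often such an estimate holds was counted on some computed cases of the class; for further cases it may hold less often.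

B3LYP-D3(BJ)/def2-TZVP puts the reaction energies too high: on the same geometries ωB97M-V/def2-TZVP gives -34.7 kcal/mol for the methyl member and -33.1 kcal/mol for the isopropyl member.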